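`C[C:8]#[N+:2][S-:3].c1csc([CH:9]=[O:1])c1`

Which of the bonds C8-O1, S3-C9, C8-N2 and O1-C9 have to be made, and which broken, in `C[C:8]#[N+:2][S-:3].c1csc([CH:9]=[O:1])c1>>C[C:8]1=[N:2][S:3][C@H:9](c2cccs2)[O:1]1`?

As drawn, from left to right, this step is a 1,3-dipolar cycloaddition of a nitrile sulfide to a carbonyl group.

Two bonds form. C8-O1 is a new bond between the nitrile carbon and the carbonyl oxygen, and S3-C9 is a new bond between the terminal sulfur and the carbonyl carbon. O1-C9 drops to a single bond. C8-N2 is drawn triple on the reactant side and double on the product side. No pair of atoms comes apart entirely: each of these two multiple bonds gives up one of its bonds.

What does each reactant carry at its reacting atoms? The nitrile sulfide is an open chain of C8, N2 and S3, with a formal positive charge on N2, a formal negative charge on S3 and a methyl group on C8. The aldehyde has a hydrogen on C9, and C9 is also attached to a thiophene ring, at the ring carbon next to the ring sulfur.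

What stands on the product side? There is one molecule, and the formal charges of N2 and S3 are gone. Its new five-membered ring holds one oxygen, one nitrogen, one sulfur and two carbons. C9 now bears four different groups and is drawn as a stereocentre of one defined configuration.

The class is one in which two molecules become one; for both reaction energies the reactant side's energy is taken off the product side's: a difference between the separate, relaxed molecules of the two sides; everything here is at B3LYP-D3(BJ)/def2-SVP in the gas phase, the geometries and harmonic frequencies too. The correction of this step is +3.4 kcal/mol: its reaction energy is -28.3 kcal/mol in electronic energy and -24.9 kcal/mol with zero-point energy. Every vibration keeps some energy even at absolute zero, its zero-point energy; where two molecules join, part of their translation and rotation turns into new vibrations, which add to the product side's zero-point energy. Whatever the class, over 22,029 computed steps in which two molecules become one, the largest with 28 non-hydrogen atoms, the corrections centre on a median of +4.5 kcal/mol, with four in five between +3.4 kcal/mol and +5.6 kcal/mol; a step of an unknown class can go by this: add 4.5 kcal/mol to its electronic reaction energy, give or take 1.1 kcal/mol. That count is mostly of cycloadditions, though, and a whole class of any kind can lie outside its margin. Counting this class alone, 63 steps give a median correction of +3.7 kcal/mol, four in five between +3.1 kcal/mol and +4.6 kcal/mol; this step lies inside that range. The finer rule puts the reaction energy with zero-point energy of a further step of the class at its electronic reaction energy plus 3.7 kcal/mol, margin 0.9 kcal/mol (how far that range reaches from its median); both margins are on the correction between the two kinds of energy, neither on the level's own error. This step by the coarser rule: -23.8 kcal/mol, against -24.9 kcal/mol from the calculation, a gap of 1.1 kcal/mol, inside that rule's margin of 1.1 kcal/mol. The class's rule on this step: -28.3 kcal/mol plus 3.7 kcal/mol gives -24.6 kcal/mol, 0.3 kcal/mol from the computed -24.9 kcal/mol, inside the class's margin of 0.9 kcal/mol; here the class's rule comes nearer. With the geometries unchanged, a better level, ωB97M-V/def2-TZVP, gives this step an electronic reaction energy of -36.4 kcal/mol.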